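`C[B:5](C)[CH2:6]/[CH:9]=[CH:3]/c1cccc([N+](=O)[O-])c1`

Take nothing on trust, and begin with the drawing, atom by atom. B5 carries two methyl groups on both sides of the arrow, and C3 carries a phenyl ring with a nitro group meta to C3, also on both sides: `C[B:5](C)[CH2:6]/[CH:9]=[CH:3]/c1cccc([N+](=O)[O-])c1>>C[B:5](C)[C@@H:3](c1cccc([N+](=O)[O-])c1)[CH:9]=[CH2:6]`. On the left, B5 is bonded to the methylene carbon C6, C6 is bonded to C9, and C9 is double-bonded to C3. On the right, B5 is bonded to C3, C3 to C9, and C9 is double-bonded to C6, now a methylene end. In that structure C3 is drawn as a stereocentre, with B5, C9, the ring and one hydrogen on it. C9 carries one hydrogen on both sides and stays bonded to C3 and C6. Read across the arrow, B5-C3 forms and B5-C6 breaks. C6-C9 rises to a double bond and C9-C3 drops to a single bond. The step drawn here, read from left to right, is a 1,3-borotropic shift of an allylboron compound.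

Distances and heights lie outside a drawing, so two conventions have to be fixed. By bond order is meant the Wiberg bond order in the IAO basis, by charge the IAO charge. What follows is electronic energy at B3LYP-D3(BJ)/def2-SVP in the gas phase wherever nothing else is named, with each barrier counted from the minimum at the reactant end of the path.

Go to B5 itself: how wide is the gap between B5 and C3 at the near edge of the stretch in which the bonds change, and what bond order does B5-C6 have there? 1% into the stretch of the path in which the bonds change, the electronic energy at B3LYP-D3(BJ)/def2-SVP in the gas phase stands at 3.7 kcal/mol above the minimum at the reactant end of the path; B5-C3 is 2.73 Å long (bond order 0.10), B5-C6 is 1.60 Å long (0.92). The path runs in one stage.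

Where, then, does the transition state lie? The transition state lies at 66% of the stretch of the path in which the bonds change. Is that early, central or late? Judged by how far the bond changes have come, the transition state is central. And what do B5-C3 and B5-C6 look like at that saddle point? 66% into the stretch of the path in which the bonds change, the electronic energy at B3LYP-D3(BJ)/def2-SVP in the gas phase stands at 15.9 kcal/mol above the minimum at the reactant end of the path; B5-C3 is 1.78 Å long (bond order 0.61), B5-C6 is 1.94 Å long (0.48).

How high is the saddle point, and what does a second calculation give for it? The climb comes out as a barrier of 15.9 kcal/mol in electronic energy above the minimum at the reactant end of the path at B3LYP-D3(BJ)/def2-SVP in the gas phase. Beside it stands a barrier of 12.7 kcal/mol in electronic energy above the minimum at the reactant end of the path at ωB97M-V/def2-TZVP//B3LYP-D3(BJ)/def2-SVP in the gas phase.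

Look once more at B5: what remains of B5-C6 beyond the saddle point, and what has B5-C3 become? 75% into the stretch of the path in which the bonds change, the electronic energy at B3LYP-D3(BJ)/def2-SVP in the gas phase stands at 14.8 kcal/mol above the minimum at the reactant end of the path; B5-C3 is 1.69 Å long (bond order 0.72), B5-C6 is 2.14 Å long (0.34).

The point at 75% of that stretch is not the path's end: its energy stands 9.2 kcal/mol above the minimum at the product end of the path. The step as drawn comes with a 5.6 kcal/mol reaction energy in electronic energy between the minima at the two ends of the path at B3LYP-D3(BJ)/def2-SVP in the gas phase.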